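What does the transition state of the step `c1(cc(-c2ccc3c(c2)CC[C@H]([C@H]2C[CH:7]2)O3)c(cc1)F)OC(F)(F)F.[CH2:5]=[CH:3]C(OC)=O>>[CH2:5]([C@H:7]1[C@H](C1)[C@H]1CCc2c(O1)ccc(c2)-c1c(ccc(c1)OC(F)(F)F)F)[CH:3]C(=O)OC` look like, and how high is its barrier?

Start with the drawing. C7 carries the unpaired electron and is a member of a three-membered ring, joined to a ring methylene and a ring methine. That methine bears a six-membered oxygen ring fused to a benzene ring, and the benzene ring holds a fluorinated aryl group. In the methyl acrylate, C5 is the methylene end of the alkene, and its neighbour C3 bears the ester group. One bond forms, C7-C5, and C5-C3 drops to a single bond. In the product the unpaired electron stands on C3. What happens here is an attack of a carbon radical on an alkene bearing an acceptor group.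

The forecaster judged C7 to be a strongly reactive and unstabilised radical. The ester group should stabilise the new radical at C3, and that should make the step strongly exothermic. The transition state was thus expected to come early, with a long forming bond and little distortion of the alkene. The forecaster thought the electron-poor alkene would suit a mildly nucleophilic radical, and polar mixing should lower the barrier a little further. The forecaster reasoned that a pyramidal radical centre would need very little reorganisation. The forecaster argued that contacts between the acrylate and the aryl framework would be partly given up at the saddle point. It assumed that soft modes would stiffen as the bond formed, and that both effects would add to the free energy barrier.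

Now the computed structures. The optimised transition state shows C7-C5 of length 2.37 Å at the saddle point; next comes a C7-C5 distance of 1.53 Å at the path's end. The blind forecast of 2.38 Å for C7-C5 at the saddle lay 0.01 Å too long. The alkene bond shows C5-C3 measuring 1.32 Å at the path's start, a C5-C3 distance of 1.34 Å at the transition state and a C5-C3 distance of 1.48 Å in the path's last minimum.

How high is the climb to that structure? Gas-phase free energy (low modes treated after Grimme, at 298 K and 1 atm) is meant, measured from the complex of both partners. The origin of both energies and geometries is a neural network potential named OrbMol v2. The step has a barrier that comes to 3.5 kcal/mol. As for the height, the blind guess of 6.0 kcal/mol for the barrier came out 2.5 kcal/mol too high. Beyond the saddle point comes a reaction energy of -32.5 kcal/mol from one end of the path to the other. The barrier counts from a single arrangement and conformer of the partners, and a lower one is not ruled out. The potential was fitted to ωB97M-V/def2-TZVPD.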